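Which bonds have to be made and broken among the labelled atoms of `O=[c:4]1[o:3][n:5][c:7](-[c:8]2ccc(-c3ccc(F)cc3)nc2)[o:6]1>>O=[C:4]=[O:3].Fc1ccc(-c2cc[c:8]([N:5]=[C:7]=[O:6])cn2)cc1`? As drawn, from left to right, this step is a loss of carbon dioxide from a dioxazolone to an isocyanate (the Lossen type).

C8-N5 forms, while C8-C7, N5-O3 and C4-O6 break: one bond is made and three are broken. The single reactant, `O=[c:4]1[o:3][n:5][c:7](-[c:8]2ccc(-c3ccc(F)cc3)nc2)[o:6]1`, holds a five-membered ring that runs through C4, O3, N5, C7 and O6 and closes back on C4. In this ring C4 is a carbonyl carbon: it carries an exocyclic oxygen without a label and is singly bonded to the ring oxygens O3 and O6. O3 has N5 as its second neighbour, and N5 carries no substituent, its two neighbours being O3 and C7. C7 stands between N5 and O6 and is the one ring atom with a substituent, a pyridine ring attached through C8. One ring carbon separates C8 from the pyridine nitrogen. The pyridine carbon para to C8 stands next to that nitrogen and carries a phenyl ring, with fluorine para to the link.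

In the products the pyridine ring is attached through C8 to N5. C7-O6 rises to a double bond, and O3-C4 rises to a double bond. N5, C7 and O6 now form the isocyanate group of `[O:6]=[C:7]=[N:5][c:8]1ccc(-c2ccc(F)cc2)nc1`, with C7 bearing only its two neighbours N5 and O6. C4 departs with O3 and its exocyclic oxygen as carbon dioxide, `O=C=O`. The bonds within the pyridine and phenyl rings stay as drawn in the reactant.

On geometries from B3LYP-D3(BJ)/def2-SVP throughout: electronic energies in the gas phase, with barriers from the reactant at its lowest located minimum. 41.8 kcal/mol at B3LYP-D3(BJ)/def2-SVP, 37.3 kcal/mol at B3LYP-D3(BJ)/def2-TZVP: this step's barrier moves by -4.5 kcal/mol between the two. Of its class 132 steps are computed alike: for them that move has a median of -3.9 kcal/mol, and eight of ten lie between -4.5 kcal/mol and -3.1 kcal/mol: this step lies at the lower edge of that span. For a next step of this class computed alike: add the class's median to the barrier at B3LYP-D3(BJ)/def2-SVP and allow for 0.8 kcal/mol: so near the sum came to the barrier at B3LYP-D3(BJ)/def2-TZVP in eight of ten or more of these steps. On this step itself 41.8 kcal/mol with the median added gives 37.9 kcal/mol, 0.6 kcal/mol from the 37.3 kcal/mol at B3LYP-D3(BJ)/def2-TZVP: within that allowance. This step's barrier is better taken from ωB97M-V/def2-TZVP, which on the same geometries gives 44.6 kcal/mol.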